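`Br/[CH:2]=[CH:7]\[CH2:8][N:1]=[N+:9]=[N-:4]`

Bromine sits on C2, an alkene carbon that also bears one hydrogen and is doubly bonded to C7, and the azide group sits on C8, a methylene carbon joined to C7, through N1, with N9 at the centre of the azide and N4 at its end: `Br/[CH:2]=[CH:7]\[CH2:8][N:1]=[N+:9]=[N-:4]>>Br[C@H:2]([N:4]=[N+:9]=[N-:1])[CH:7]=[CH2:8]`. As drawn, from left to right, this step is a [3,3]-sigmatropic shift of an allylic azide (Winstein rearrangement). The carbon chain C2, C7, C8 and the azide chain N1, N9, N4 are the two three-atom units of the shift. The new bond N4-C2 forms at the bromine-bearing carbon, and N1-C8 breaks at the methylene carbon. C8-C7 rises to a double bond, and C7-C2 drops to a single bond. In the product, C2 bears hydrogen, bromine, N4 and a vinyl group ending in C8, and N1 is the terminal nitrogen of the azide. On geometries from B3LYP-D3(BJ)/def2-SVP throughout: electronic energies in the gas phase, with barriers from the reactant at its lowest located minimum. 28.6 kcal/mol at B3LYP-D3(BJ)/def2-SVP, 26.4 kcal/mol at B3LYP-D3(BJ)/def2-TZVP: this step's barrier moves by -2.2 kcal/mol between the two. The moves of 141 steps computed alike in its class have the median -2.2 kcal/mol; between -2.7 kcal/mol and -1.6 kcal/mol fall eight of ten moves: this step lies inside that span. For a next step of this class computed alike, add the class's median to its barrier at B3LYP-D3(BJ)/def2-SVP and allow 0.6 kcal/mol either way for the barrier at B3LYP-D3(BJ)/def2-TZVP: it held in eight of ten or more of these steps. The bare distance between this step's two barriers is 2.2 kcal/mol; adding the median gives 26.4 kcal/mol and leaves 0.0 kcal/mol: within the allowance. This step is itself among the 141 steps counted.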